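Four bonds have to change in `C[C:11]1=[CH:12][CH2:5][CH2:13][CH:7]=[C:8]1C=O.N#C/[CH:10]=[CH:4]\C#N>>C[c:11]1[cH:12][cH:5][cH:13][cH:7][c:8]1C=O.N#C[CH2:10][CH2:4]C#N`: H5-C10 and H13-C4 form, while H5-C5 and C13-H13 break. As drawn, from left to right, this step is a transfer of two hydrogens from a dihydroarene to an alkene, drawn as one step. Both hydrogens start on the neighbouring carbons C5 and C13 of `CC1=CCCC=C1C=O`. They end on C10 and C4 of `N#C/[CH:10]=[CH:4]\C#N`, and C10-C4 drops to a single bond. What has to be known before anyone quotes a barrier for this step? Which kind of energy is meant, and from which zero is it counted? How far apart do the answers lie?

A convention comes ahead of any value: the level is ωB97M-V/def2-TZVP//B3LYP-D3(BJ)/def2-SVP in the gas phase, the energies are given in electronic energy and a barrier is counted from the separated molecules, unless something else is named. On that footing the step faces a barrier of 32.2 kcal/mol above the separated molecules, in electronic energy at ωB97M-V/def2-TZVP//B3LYP-D3(BJ)/def2-SVP in the gas phase.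

What happens once the bare electronic energy is no longer the whole count? The zero-point term is the first to ask about, and with it the step stands at a barrier of 28.9 kcal/mol above the separated molecules, in electronic energy with zero-point energy at ωB97M-V/def2-TZVP//B3LYP-D3(BJ)/def2-SVP in the gas phase. The thermal terms come next, and the calculation places a barrier of 28.6 kcal/mol above the separated molecules, in enthalpy at ωB97M-V/def2-TZVP//B3LYP-D3(BJ)/def2-SVP in the gas phase there. Free energy is the next question, and its answer is a barrier of 40.9 kcal/mol above the separated molecules, in free energy (harmonic, 1 atm) at ωB97M-V/def2-TZVP//B3LYP-D3(BJ)/def2-SVP in the gas phase. The low modes can be handled in another way, and that treatment yields a barrier of 42.1 kcal/mol above the separated molecules, in free energy (low modes after Grimme, 1 atm) at ωB97M-V/def2-TZVP//B3LYP-D3(BJ)/def2-SVP in the gas phase.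

One choice is still open, the standard state. The standard state names the pressure or concentration to which a free energy refers, and for dissolved molecules that reference is a fixed concentration, the same for every species. Taken on that reference, the step shows a barrier of 39.0 kcal/mol above the separated molecules, in free energy (harmonic, 1 M) at ωB97M-V/def2-TZVP//B3LYP-D3(BJ)/def2-SVP in the gas phase. With the low modes handled as before, the value is a barrier of 40.2 kcal/mol above the separated molecules, in free energy (low modes after Grimme, 1 M) at ωB97M-V/def2-TZVP//B3LYP-D3(BJ)/def2-SVP in the gas phase.

From where is all of this counted? Every value so far starts from the two molecules at infinite separation. The two partners also form a complex, the minimum at the reactant end of the path, and that minimum is a starting point of its own. Counted from there, the calculation has a barrier of 39.4 kcal/mol above the complex of the two partners, in electronic energy at ωB97M-V/def2-TZVP//B3LYP-D3(BJ)/def2-SVP in the gas phase. The same starting point serves for free energy, with a barrier of 37.1 kcal/mol above the complex of the two partners, in free energy (harmonic, 1 M) at ωB97M-V/def2-TZVP//B3LYP-D3(BJ)/def2-SVP in the gas phase.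

Where does the step lead? The path ends with a -36.4 kcal/mol reaction energy between the minima at the two ends of the path, in electronic energy at B3LYP-D3(BJ)/def2-SVP in the gas phase. It also shows a -37.9 kcal/mol reaction energy between the minima at the two ends of the path, in electronic energy at ωB97M-V/def2-TZVP//B3LYP-D3(BJ)/def2-SVP in the gas phase.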